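Look at the structures first: `CC(=O)OC[C:1]#[C:5][CH2:9][O:4][S:8]C>>CC(=O)OC[C:1]([S@:8](C)=[O:4])=[C:5]=[CH2:9]`. What sits around the reacting atoms? On the left, C9 is a methylene carrying O4, and O4 is bonded to S8, which bears a methyl group. C9 is attached to C5, one end of the triple bond C1-C5. The other end, C1, carries a methylene with an ester group on it. On the right, S8 is bonded to C1, still bears its methyl group and holds O4 as a double-bonded oxygen, while C1, C5 and C9 make up an allene that ends in a methylene at C9.

So what has to change? C1-S8 forms and C9-O4 breaks. C5-C9 rises to a double bond, and O4-S8 rises to a double bond. C1-C5 drops to a double bond. The step drawn here, read from left to right, is a [2,3]-sigmatropic rearrangement of a propargylic sulfenate to an allenyl sulfoxide.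

In the calculation, the reacting atoms at the saddle point form a ring of five atoms: C1, C5, C9, O4 and S8. That saddle point and the minima on both sides were optimised at B3LYP-D3(BJ)/def2-SVP, and every other level you meet here is a single point on those structures. So you have three open questions. What does each level do to the barrier? How high is the barrier at each one? And where does the product lie relative to the reactant?

You need one convention for all that comes: unless the sentence names something else, read every energy as electronic energy at B3LYP-D3(BJ)/def2-SVP in the gas phase and every barrier as measured from the reactant at its lowest located minimum.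

Take the shifts first, one level at a time. Going from B3LYP-D3(BJ)/def2-SVP to M06-2X/def2-TZVP//B3LYP-D3(BJ)/def2-SVP, in electronic energy in the gas phase, raises the barrier, counted from the reactant at its lowest located minimum, by 1.9 kcal/mol. Next, going from B3LYP-D3(BJ)/def2-SVP to PBE0-D3(BJ)/def2-TZVP//B3LYP-D3(BJ)/def2-SVP, in electronic energy in the gas phase, lowers the barrier, counted from the reactant at its lowest located minimum, by 5.8 kcal/mol. The remaining two levels share a functional and differ in basis set. With the first of them, going from B3LYP-D3(BJ)/def2-SVP to ωB97X-D/6-311+G(d,p)//B3LYP-D3(BJ)/def2-SVP, in electronic energy in the gas phase, raises the barrier, counted from the reactant at its lowest located minimum, by 2.9 kcal/mol. With the second, going from B3LYP-D3(BJ)/def2-SVP to ωB97X-D/def2-TZVP//B3LYP-D3(BJ)/def2-SVP, in electronic energy in the gas phase, moves the barrier, counted from the reactant at its lowest located minimum, by 0.4 kcal/mol: the two values count as about the same.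

Now, how high is the barrier itself? Level after level on the same structures (the saddle point and the minima on both sides, from B3LYP-D3(BJ)/def2-SVP), the barrier in electronic energy above the reactant at its lowest located minimum in the gas phase reads 20.8 kcal/mol at B3LYP-D3(BJ)/def2-SVP, 22.7 kcal/mol at M06-2X/def2-TZVP, 15.0 kcal/mol at PBE0-D3(BJ)/def2-TZVP, 23.7 kcal/mol at ωB97X-D/6-311+G(d,p) and 20.4 kcal/mol at ωB97X-D/def2-TZVP.

And the two ends of the step, reactant and product? You start from a reaction energy of 4.2 kcal/mol at B3LYP-D3(BJ)/def2-SVP in the gas phase, in electronic energy, between the reactant and the product, each at its lowest located minimum. Then comes a reaction energy of -1.1 kcal/mol at M06-2X/def2-TZVP//B3LYP-D3(BJ)/def2-SVP in the gas phase, in electronic energy, between the reactant and the product, each at its lowest located minimum. After that, the calculation gives a reaction energy of -8.3 kcal/mol at PBE0-D3(BJ)/def2-TZVP//B3LYP-D3(BJ)/def2-SVP in the gas phase, in electronic energy, between the reactant and the product, each at its lowest located minimum. For the pair that shares a functional, you have a reaction energy of 2.9 kcal/mol at ωB97X-D/6-311+G(d,p)//B3LYP-D3(BJ)/def2-SVP in the gas phase, in electronic energy, between the reactant and the product, each at its lowest located minimum, and then a reaction energy of -5.7 kcal/mol at ωB97X-D/def2-TZVP//B3LYP-D3(BJ)/def2-SVP in the gas phase, in electronic energy, between the reactant and the product, each at its lowest located minimum.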